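What exactly do we mean when we quote "the barrier" for this shift from sulfur to nitrogen?

Let us begin with the drawing: `C[C:2](=[CH2:6])[CH2:5][S@@:4](C)=[N:1]S(=O)(=O)C(F)F>>C[C:2]([CH2:6][N:1](S(=O)(=O)C(F)F)[S:4]C)=[CH2:5]`. On the left, S4 carries a methyl group, the methylene carbon C5 and a double bond to N1. N1 bears the difluoromethanesulfonyl group. C5 is joined to C2, and C2 carries a methyl group and a double bond to the methylene end C6. Comparing the two sides, C6-N1 forms and C5-S4 breaks. C2-C5 rises to a double bond, and C6-C2 and S4-N1 each drop to a single bond.

The step drawn here, read from left to right, is a [2,3] rearrangement of an allyl sulfilimine to an N-allyl sulfenamide.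

From the structures one would expect the difluoromethanesulfonyl group to make N1 a poorer nucleophile and to raise the barrier. The forecaster reasoned that the methyl group on C2 should lower the barrier slightly. The forecaster thought that a sulfilimine should lie high in energy against a divalent sulfenamide. It reasoned that trading a weak allylic carbon-sulfur bond for a strong carbon-nitrogen bond should add to the energy released.

Now we need a convention: energies are given in electronic energy at ωB97M-V/def2-TZVP//B3LYP-D3(BJ)/def2-SVP in the gas phase and a barrier is counted from the reactant at its lowest located minimum, unless something else is named. The calculation places the saddle point at a barrier of 21.5 kcal/mol above the reactant at its lowest located minimum, in electronic energy at ωB97M-V/def2-TZVP//B3LYP-D3(BJ)/def2-SVP in the gas phase. The blind forecast of 21.0 kcal/mol for the barrier in electronic energy above the reactant at its lowest located minimum at ωB97M-V/def2-TZVP//B3LYP-D3(BJ)/def2-SVP in the gas phase was 0.5 kcal/mol too low, which counts as a hit.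

That figure belongs to one level of theory, and the same geometries can be scored at others. Side by side, the barrier in electronic energy above the reactant at its lowest located minimum in the gas phase, always with the saddle point and the minima on both sides as optimised at B3LYP-D3(BJ)/def2-SVP, comes to 11.0 kcal/mol at B3LYP-D3(BJ)/def2-SVP, 11.6 kcal/mol at B3LYP/6-31G(d), 16.8 kcal/mol at M06-2X/6-31G(d), 17.3 kcal/mol at ωB97X-D/def2-SVP and 21.5 kcal/mol at ωB97M-V/def2-TZVP. We can also hold each level against the one that supplied the geometries. For the first comparison, from B3LYP-D3(BJ)/def2-SVP to B3LYP/6-31G(d)//B3LYP-D3(BJ)/def2-SVP the barrier, counted from the reactant at its lowest located minimum, moves by 0.6 kcal/mol: the two values count as about the same; both barriers are in electronic energy in the gas phase. The second comparison is this one: from B3LYP-D3(BJ)/def2-SVP to M06-2X/6-31G(d)//B3LYP-D3(BJ)/def2-SVP the barrier, counted from the reactant at its lowest located minimum, rises by 5.8 kcal/mol; both barriers are in electronic energy in the gas phase. In the third, from B3LYP-D3(BJ)/def2-SVP to ωB97X-D/def2-SVP//B3LYP-D3(BJ)/def2-SVP the barrier, counted from the reactant at its lowest located minimum, rises by 6.3 kcal/mol; both barriers are in electronic energy in the gas phase.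

The medium comes last, with three continuum models to consider. The barrier, counted from the reactant at its lowest located minimum, rises by 1.8 kcal/mol on the way from the gas phase into a conductor-like polarizable continuum model of toluene, at B3LYP-D3(BJ)/def2-SVP, in electronic energy. Next, the barrier, counted from the reactant at its lowest located minimum, rises by 3.4 kcal/mol on the way from the gas phase into a conductor-like polarizable continuum model of acetonitrile, at B3LYP-D3(BJ)/def2-SVP, in electronic energy. Finally, the barrier, counted from the reactant at its lowest located minimum, rises by 2.9 kcal/mol on the way from the gas phase into the SMD (solvation model based on density) continuum model of acetonitrile, at B3LYP-D3(BJ)/def2-SVP, in electronic energy.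

So where does the step lead? The path closes with a reaction energy of -18.3 kcal/mol between the minima at the two ends of the path, in electronic energy at ωB97M-V/def2-TZVP//B3LYP-D3(BJ)/def2-SVP in the gas phase. The calculation also gives a reaction energy of -25.8 kcal/mol between the minima at the two ends of the path, in electronic energy at B3LYP-D3(BJ)/def2-SVP in the gas phase. The step shows a reaction energy of -18.3 kcal/mol between the reactant and the product, each at its lowest located minimum, in electronic energy at ωB97M-V/def2-TZVP//B3LYP-D3(BJ)/def2-SVP in the gas phase. The blind forecast of -28.0 kcal/mol for the reaction energy in electronic energy between the reactant and the product, each at its lowest located minimum at ωB97M-V/def2-TZVP//B3LYP-D3(BJ)/def2-SVP in the gas phase was 9.7 kcal/mol too low.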